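The question is which bonds change in `COC[CH2:9][OH:7].C1CC[C:6](=[O:1])C1>>COC[CH:9]=[O:7].C1CC[CH:6]([OH:1])C1`, and what barrier this step has at each of two kinds of calculation.

On the left, `COC[CH2:9][OH:7]` is an open-chain primary alcohol. Its reacting carbon C9 bears the hydroxy oxygen O7, two hydrogens, one of them H9, and a methylene group, and that methylene group carries a methoxy group. An ether oxygen therefore stands two bonds away from C9. O7 bears H7. The partner, `[O:1]=[C:6]1CCCC1`, is cyclopentanone, a ring of five carbons with one carbonyl group. Its carbonyl carbon C6 is a ring atom, double-bonded to O1 and flanked by two ring methylene groups.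

As drawn, from left to right, this step is an uncatalysed transfer of two hydrogens from an alcohol to a carbonyl group.

Two bonds form and two break in this step. In the alcohol, H9-C9 breaks and O7-H7 breaks. At the carbonyl group, H9-C6 forms and H7-O1 forms. H9 passes from carbon C9 to carbon C6, and H7 passes from oxygen O7 to oxygen O1. Of the two carbon-oxygen bonds, C9-O7 rises to a double bond and C6-O1 drops to a single bond. The bonds of the methoxy group and those of the five-membered ring stay as drawn. New in `COC[CH:9]=[O:7]` is an aldehyde group, in which C9 bears O7 by a double bond, one hydrogen and the methylene group. New in `[OH:1][CH:6]1CCCC1` is a secondary alcohol group, in which C6 bears the former H9 and O1, and O1 bears the former H7.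

On geometries from B3LYP-D3(BJ)/def2-SVP throughout: electronic energies in the gas phase, with barriers from the separated molecules. From M06-2X/def2-TZVP to ωB97M-V/def2-TZVP this step's barrier goes from 31.6 kcal/mol to 32.5 kcal/mol: by +0.9 kcal/mol. Of its class 92 steps are computed alike: for them that move has a median of +1.3 kcal/mol, and eight of ten lie between +0.9 kcal/mol and +1.6 kcal/mol: this step lies at the lower edge of that span. Add the class's median to a barrier at M06-2X/def2-TZVP: in eight of ten or more of these steps the sum lay within 0.4 kcal/mol of the barrier at ωB97M-V/def2-TZVP; on a next step of the class allow for as much. For this step too the sum came within the allowance: 32.9 kcal/mol, 0.4 kcal/mol from its barrier at ωB97M-V/def2-TZVP; without the median added the miss is 0.9 kcal/mol; this step is one of the 92 steps counted.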